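How high is the barrier of this step, and which of the quoted numbers deserves that name?

Start with what is drawn: `FC(F)(F)[C:1]([CH:5]=[CH2:6])=[CH2:3].COC(=O)[C:8](Br)=[CH2:9]>>COC(=O)[C@:8]1(Br)[CH2:3][C:1](C(F)(F)F)=[CH:5][CH2:6][CH2:9]1`. In the first molecule the trifluoromethyl group sits on C1, which is bonded to the methylene end C3 and to C5, and C5 carries the methylene end C6. In the second molecule C8 carries both the bromine and the ester group, and C9 is its methylene end.

The step drawn here, read from left to right, is a Diels-Alder reaction.

Two bonds form, C6-C9 and C3-C8, and a ring of six carbons closes. C5-C1 rises to a double bond, while C1-C3, C5-C6 and C8-C9 drop from double to single bonds. The saddle point discussed here is exo, with six reacting atoms in its ring and the ester carbonyl group s-cis to the C8-C9 double bond.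

The forecaster reasoned that the ester group and the bromine on C8 should activate the dienophile. The trifluoromethyl group was expected to deactivate the diene, and the forecaster reasoned that building a quaternary carbon should add a cost. The forecaster judged the barrier by balancing these three effects. The forecaster reasoned that trading two pi bonds for two sigma bonds should release energy. It expected the quaternary carbon and the electron-poor alkene that remains to reduce that gain somewhat.

Before any figure, one convention: barriers are counted from the separated molecules; unless something else is named they are given in electronic energy, in the gas phase, at ωB97M-V/def2-TZVP//B3LYP-D3(BJ)/def2-SVP. The calculation places this saddle point at a 16.1 kcal/mol barrier in electronic energy above the separated molecules at ωB97M-V/def2-TZVP//B3LYP-D3(BJ)/def2-SVP in the gas phase. The blind forecast of 18.5 kcal/mol for the barrier in electronic energy above the separated molecules at ωB97M-V/def2-TZVP//B3LYP-D3(BJ)/def2-SVP in the gas phase came out 2.4 kcal/mol too high.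

That is one answer to your question, and the others come from changing what is counted. Zero-point energy is the vibrational energy that a molecule keeps even in its lowest state, which the bare electronic energy leaves out. With that term included, the step has a 17.5 kcal/mol barrier in electronic energy with zero-point energy above the separated molecules at ωB97M-V/def2-TZVP//B3LYP-D3(BJ)/def2-SVP in the gas phase. Enthalpy comes next, with a 17.0 kcal/mol barrier in enthalpy above the separated molecules at ωB97M-V/def2-TZVP//B3LYP-D3(BJ)/def2-SVP in the gas phase. The move to free energy brings a 30.6 kcal/mol barrier in free energy (harmonic, 1 atm) above the separated molecules at ωB97M-V/def2-TZVP//B3LYP-D3(BJ)/def2-SVP in the gas phase. A different treatment of the low modes gives a 31.8 kcal/mol barrier in free energy (low modes after Grimme, 1 atm) above the separated molecules at ωB97M-V/def2-TZVP//B3LYP-D3(BJ)/def2-SVP in the gas phase. Changing the standard state as well leads to a 29.9 kcal/mol barrier in free energy (low modes after Grimme, 1 M) above the separated molecules at ωB97M-V/def2-TZVP//B3LYP-D3(BJ)/def2-SVP in the gas phase.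

So far the zero has been the separated molecules. The two partners can also sit together as a complex at the reactant end of the path. That starting point yields a 21.1 kcal/mol barrier in electronic energy above the complex of the two partners at ωB97M-V/def2-TZVP//B3LYP-D3(BJ)/def2-SVP in the gas phase. The free-energy count from there comes to a 23.3 kcal/mol barrier in free energy (low modes after Grimme, 1 M) above the complex of the two partners at ωB97M-V/def2-TZVP//B3LYP-D3(BJ)/def2-SVP in the gas phase.

Last comes where the step leads. The path shows a -48.0 kcal/mol reaction energy in electronic energy between the minima at the two ends of the path at ωB97M-V/def2-TZVP//B3LYP-D3(BJ)/def2-SVP in the gas phase. The two sides show a -53.6 kcal/mol reaction energy in electronic energy between the separate, relaxed molecules of the two sides at ωB97M-V/def2-TZVP//B3LYP-D3(BJ)/def2-SVP in the gas phase. The blind forecast of -36.0 kcal/mol for the reaction energy in electronic energy between the separate, relaxed molecules of the two sides at ωB97M-V/def2-TZVP//B3LYP-D3(BJ)/def2-SVP in the gas phase came out 17.6 kcal/mol too high.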